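Two bonds have to be made in `C[C:4]#[N+:5][CH2-:8].C/[CH:2]=[CH:6]/C(F)(F)F>>C[C:4]1=[N:5][CH2:8][C@@H:6](C(F)(F)F)[C@@H:2]1C`: C4-C2 and C8-C6. No bond is drawn as breaking outright, and C2-C6 drops to a single bond. C4 carries a methyl group and C8 is the methylene end of the chain that runs through N5. C2 and C6 are the two alkene carbons, with a methyl group on C2 and the trifluoromethyl group on C6. The two ends of the chain reach the two ends of the alkene, so a ring closes, and the drawn product holds one nitrogen in that ring, in a carbon-nitrogen double bond. The step drawn here, read from left to right, is a 1,3-dipolar cycloaddition of a nitrile ylide to an alkene.

How high is the barrier of this step? One and the same saddle point can be quoted as several numbers, all correct. Which kind of energy is being quoted, and from which zero is it counted? Unless the sentence names something else, read every energy as electronic energy at ωB97M-V/def2-TZVP on geometries from B3LYP-D3(BJ)/def2-SVP in the gas phase and every barrier as measured from the separated molecules. The step then has a 2.9 kcal/mol barrier in electronic energy above the separated molecules at ωB97M-V/def2-TZVP//B3LYP-D3(BJ)/def2-SVP in the gas phase.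

What becomes of this number as the kind of energy changes, with the saddle point held fixed? The first correction is the zero-point energy, which gives a 3.9 kcal/mol barrier in electronic energy with zero-point energy above the separated molecules at ωB97M-V/def2-TZVP//B3LYP-D3(BJ)/def2-SVP in the gas phase. Thermal terms bring the enthalpy, with a 3.4 kcal/mol barrier in enthalpy above the separated molecules at ωB97M-V/def2-TZVP//B3LYP-D3(BJ)/def2-SVP in the gas phase. The next kind of energy appears as a 16.0 kcal/mol barrier in free energy (harmonic, 1 atm) above the separated molecules at ωB97M-V/def2-TZVP//B3LYP-D3(BJ)/def2-SVP in the gas phase. The treatment of the low modes gives a 16.8 kcal/mol barrier in free energy (low modes after Grimme, 1 atm) above the separated molecules at ωB97M-V/def2-TZVP//B3LYP-D3(BJ)/def2-SVP in the gas phase. The standard state remains to be changed. The standard state of a free energy for dissolved species is the reference at which each species is counted, a molar concentration in place of a gas pressure. That reference brings a 14.1 kcal/mol barrier in free energy (harmonic, 1 M) above the separated molecules at ωB97M-V/def2-TZVP//B3LYP-D3(BJ)/def2-SVP in the gas phase. The companion value is a 14.9 kcal/mol barrier in free energy (low modes after Grimme, 1 M) above the separated molecules at ωB97M-V/def2-TZVP//B3LYP-D3(BJ)/def2-SVP in the gas phase.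

All of these figures start from the separated molecules. The two partners also form a complex, and that minimum is a second place to begin the count. From it, the calculation has a 7.7 kcal/mol barrier in electronic energy above the complex of the two partners at ωB97M-V/def2-TZVP//B3LYP-D3(BJ)/def2-SVP in the gas phase. The same zero yields a 10.8 kcal/mol barrier in free energy (harmonic, 1 atm) above the complex of the two partners at ωB97M-V/def2-TZVP//B3LYP-D3(BJ)/def2-SVP in the gas phase. How far apart do the two zeros lie? Counted from the complex of the two partners the barrier in electronic energy at B3LYP-D3(BJ)/def2-SVP in the gas phase is 6.6 kcal/mol higher than counted from the separated molecules. The depth of the complex is no sharp number here: in a double-zeta basis close partners borrow each other's basis functions, and that lowers both the complex and the transition state by a few kcal/mol against the separated molecules.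

Where does the step lead? The ring product stands at the far end of the path. The step has a reaction energy of -67.4 kcal/mol in electronic energy between the minima at the two ends of the path at B3LYP-D3(BJ)/def2-SVP in the gas phase. The step shows a reaction energy of -75.3 kcal/mol in electronic energy between the minima at the two ends of the path at ωB97M-V/def2-TZVP//B3LYP-D3(BJ)/def2-SVP in the gas phase.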